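The bonds to be made and broken stand in `N[C:6](N)=[CH2:1].C[C:5](=O)[CH:3](C)C>>C[C:5](=O)[CH2:1][C:6](N)(N)[CH:3](C)C`: C3-C6 and C5-C1 form, and C3-C5 breaks. What is called its class here: steps of two public data sets, computed anew, whose bonds form, break and change in order between the same elements and in the same pattern as this one's. Of the two reactants, `[CH2:1]=[C:6](N)N` is an ethene with two amino groups on one carbon. That carbon is C6, which carries both nitrogen atoms and a double bond to C1. C1 is the methylene end of the alkene and bears two hydrogen atoms. The other reactant, `C[C:5](=O)[CH:3](C)C`, is a ketone. Its carbonyl carbon, C5, bears the oxygen atom, a methyl group and C3. C3 is the carbon of an isopropyl group: it holds one hydrogen atom and two methyl groups, and its bond to the carbonyl carbon is C3-C5. All four reacting atoms are carbon, and the nitrogen atoms, the oxygen atom and every hydrogen atom keep their bonds as drawn. Both reactants are neutral and open-chain, and the two separate molecules become one molecule, also neutral and with no ring drawn in it. C3 leaves C5 and becomes attached to C6, while C5 takes up C1 as its new neighbour. C6-C1 drops to a single bond. At the saddle point the reacting atoms C1, C3, C5 and C6 form a ring of four atoms. The product, `C[C:5](=O)[CH2:1][C:6](N)(N)[CH:3](C)C`, is again a ketone: C5 now bears C1 in the place of C3, and C6 is a saturated carbon bearing two amino groups, C1 and C3. On geometries from B3LYP-D3(BJ)/def2-SVP throughout: electronic energies in the gas phase, with barriers from the separated molecules. This step's barrier is 55.1 kcal/mol at M06-2X/def2-TZVP and 54.8 kcal/mol at ωB97M-V/def2-TZVP: it moves by -0.3 kcal/mol. Over 189 steps of the class, computed alike, that change has a median of +0.1 kcal/mol; its middle eight tenths run from -1.0 kcal/mol to +1.5 kcal/mol: this step lies inside that span. A small median move, +0.1 kcal/mol: what counts on a next step of this class computed alike is the allowance, 1.4 kcal/mol around the barrier at M06-2X/def2-TZVP with the median added: it held in eight of ten or more of these steps. For this step too the sum came within the allowance: 55.2 kcal/mol, 0.4 kcal/mol from its barrier at ωB97M-V/def2-TZVP; without the median added the miss is 0.3 kcal/mol; this step is one of the 189 steps counted.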